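Let us put both molecules on the board and see what each one carries. In `CC[N+:3](=[CH2:7])[O-:4]`, N3 bears an ethyl group, the oxygen O4 and the methylene carbon C7, with the formal positive charge on N3 and the formal negative charge on O4. In `COC(=O)C[C:9](C)=[CH2:8]`, the double bond joins the methylene end C8 to C9, and C9 carries a methyl group and a methylene group that links it to the ester group.

Here is the whole step: `CC[N+:3](=[CH2:7])[O-:4].COC(=O)C[C:9](C)=[CH2:8]>>CC[N:3]1[CH2:7][C@:9](C)(CC(=O)OC)[CH2:8][O:4]1`. As drawn, from left to right, this step is a 1,3-dipolar cycloaddition of a nitrone to an alkene. The new bonds are C7-C9 and O4-C8, C7-N3 drops to a single bond, and C9-C8 drops to a single bond too. The drawn product has a ring of five atoms: N3, C7, C9, C8 and O4.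

In the calculation, the reacting atoms at the saddle point form a ring of five atoms, and the shape is exo. That saddle point and the minima on both sides are optimised at B3LYP-D3(BJ)/def2-SVP, and every other level we write down is a single point on those geometries. Two questions stand open. How high is the barrier at each level, and what reaction energy stands beside it?

Energies are given in electronic energy at B3LYP-D3(BJ)/def2-SVP in the gas phase and a barrier is counted from the separated molecules, unless something else is named. We start where the geometries were found, with a barrier of 8.3 kcal/mol in electronic energy above the separated molecules at B3LYP-D3(BJ)/def2-SVP in the gas phase. Beside it stands a reaction energy of -28.6 kcal/mol in electronic energy between the separate, relaxed molecules of the two sides at B3LYP-D3(BJ)/def2-SVP in the gas phase.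

We now take the other levels by name, one basis set after another within a name. The first single point on the board carries a barrier of 17.8 kcal/mol in electronic energy above the separated molecules at B3LYP/def2-SVP//B3LYP-D3(BJ)/def2-SVP in the gas phase. For the two sides it gives a reaction energy of -20.6 kcal/mol in electronic energy between the separate, relaxed molecules of the two sides at B3LYP/def2-SVP//B3LYP-D3(BJ)/def2-SVP in the gas phase. With B3LYP-D3(BJ)/def2-SVP as the reference, B3LYP/def2-SVP//B3LYP-D3(BJ)/def2-SVP gives a barrier, counted from the separated molecules, that is 9.5 kcal/mol higher, in electronic energy in the gas phase.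

The next name brings a barrier of 9.6 kcal/mol in electronic energy above the separated molecules at M06-2X/6-31G(d)//B3LYP-D3(BJ)/def2-SVP in the gas phase. Its partner on the board is a reaction energy of -38.8 kcal/mol in electronic energy between the separate, relaxed molecules of the two sides at M06-2X/6-31G(d)//B3LYP-D3(BJ)/def2-SVP in the gas phase. With B3LYP-D3(BJ)/def2-SVP as the reference, M06-2X/6-31G(d)//B3LYP-D3(BJ)/def2-SVP gives a barrier, counted from the separated molecules, that is 1.3 kcal/mol higher, in electronic energy in the gas phase.

Three levels remain, one name with three basis sets. We write down a barrier of 10.6 kcal/mol in electronic energy above the separated molecules at ωB97X-D/def2-SVP//B3LYP-D3(BJ)/def2-SVP in the gas phase. The entry for the two sides is a reaction energy of -35.7 kcal/mol in electronic energy between the separate, relaxed molecules of the two sides at ωB97X-D/def2-SVP//B3LYP-D3(BJ)/def2-SVP in the gas phase. With B3LYP-D3(BJ)/def2-SVP as the reference, ωB97X-D/def2-SVP//B3LYP-D3(BJ)/def2-SVP gives a barrier, counted from the separated molecules, that is 2.3 kcal/mol higher, in electronic energy in the gas phase.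

The second basis set brings a barrier of 16.4 kcal/mol in electronic energy above the separated molecules at ωB97X-D/def2-TZVP//B3LYP-D3(BJ)/def2-SVP in the gas phase. Next to it goes a reaction energy of -29.1 kcal/mol in electronic energy between the separate, relaxed molecules of the two sides at ωB97X-D/def2-TZVP//B3LYP-D3(BJ)/def2-SVP in the gas phase. With B3LYP-D3(BJ)/def2-SVP as the reference, ωB97X-D/def2-TZVP//B3LYP-D3(BJ)/def2-SVP gives a barrier, counted from the separated molecules, that is 8.1 kcal/mol higher, in electronic energy in the gas phase.

The third basis set completes the row with a barrier of 14.4 kcal/mol in electronic energy above the separated molecules at ωB97X-D/6-311+G(d,p)//B3LYP-D3(BJ)/def2-SVP in the gas phase. Opposite it we note a reaction energy of -30.5 kcal/mol in electronic energy between the separate, relaxed molecules of the two sides at ωB97X-D/6-311+G(d,p)//B3LYP-D3(BJ)/def2-SVP in the gas phase. With B3LYP-D3(BJ)/def2-SVP as the reference, ωB97X-D/6-311+G(d,p)//B3LYP-D3(BJ)/def2-SVP gives a barrier, counted from the separated molecules, that is 6.1 kcal/mol higher, in electronic energy in the gas phase.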